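Let us read the drawing before anything else: `C=[C:8]([C:1](=O)O)[C:2](=C)[NH2:4]`. C8 and C2 are neighbours in the middle of the carbon chain, and each carries a terminal methylene group through a double bond. C8 also bears the carboxylic acid group, whose carbon is C1. C2 bears the amino group, whose nitrogen is N4. So the acid carbon and the nitrogen hang on adjacent carbons, and C1, C8, C2 and N4 can close a ring of four atoms.

On the product side we draw `O=[C:1](O)[NH2:4]` and `C=[C:8]=[C:2]=C`. Comparing the two drawings, C1-N4 forms, C1-C8 breaks and C2-N4 breaks. The bond between C8 and C2, drawn single in the reactant, is drawn double in the four-carbon product. The acid carbon and the nitrogen both give up their carbon partner and take each other.

What do we want to know? How long are the three bonds at the saddle point? Which of the two breaking bonds has changed by the greater share? And does the new bond keep pace with them?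

For the geometry, the calculation gives C1-N4 at 1.51 Å and C1-C8 at 1.80 Å and C2-N4 at 2.16 Å at the transition state. To weigh these bonds we need a yardstick: the charges are IAO charges and the bond orders are of Wiberg's kind, in the IAO basis, at B3LYP-D3(BJ)/def2-SVP on the data set's geometries. For the new bond, the calculation finds that C1-N4 has made 72% of its change in bond order at the transition state. For the two breaking bonds, it finds that C1-C8 has made 47% of its change in bond order, and C2-N4 has made 74% of its change in bond order. On the comparison of the breaking pair: C2-N4 is further along than C1-C8 at the transition state, and the bond order of C2-N4 at the transition state, 0.30, is smaller than that of C1-C8, 0.53. On the nitrogen's two bonds: C2-N4 and C1-N4 are about equally far along at the transition state. What of the central carbon-carbon bond? There the calculation gives a C8-C2 bond order of 1.41 at the transition state. Across the three bonds, the three forming and breaking bonds have made 64% of their change in bond order on average, and by the calculation the transition state is late.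

Does the nitrogen carry charge while it sits between its two carbons? The calculation puts -0.50 e on N4 at the transition state and 0.55 e on C1.

Now we turn to the energies, and a convention comes before them: unless something else is named, an energy here is an electronic energy at B3LYP-D3/TZVP in the gas phase, and a barrier is counted from the reactant as the data set optimised it on its own. The energies are the RGD1 data set's own, at B3LYP-D3/TZVP; the set assigned the saddle point to this reaction with a trained classifier and reports no path followed from it at a DFT level; bond orders and charges are ours, at B3LYP-D3(BJ)/def2-SVP on the data set's geometries. How high is the climb to this four-membered ring? The calculation gives a barrier of 86.8 kcal/mol in electronic energy at B3LYP-D3/TZVP in the gas phase (above the reactant as the data set optimised it on its own). How do the two sides compare? The calculation gives a reaction energy of 38.6 kcal/mol in electronic energy at B3LYP-D3/TZVP in the gas phase (between the molecules of the two sides, each as the data set optimised it on its own). For the way back, the two products joining again, it gives a reverse barrier of 48.2 kcal/mol in electronic energy at B3LYP-D3/TZVP in the gas phase (above the separate products, each as the data set optimised it on its own).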